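`FC(F)(F)/[C:8](=[CH:5]/[C:7](c1ccccc1)=[CH2:4])[CH3:1]`

Let us start with what the board shows. C8 carries the trifluoromethyl group and the methyl carbon C1. C5, with its single hydrogen, links C8 to C7, and C7 carries the phenyl ring and the terminal methylene carbon C4. We write the reaction out in full: `FC(F)(F)/[C:8](=[CH:5]/[C:7](c1ccccc1)=[CH2:4])[CH3:1]>>FC(F)(F)[C:8](/[CH:5]=[C:7](/c1ccccc1)[CH3:4])=[CH2:1]`.

The step drawn here, read from left to right, is a [1,5]-sigmatropic hydrogen shift.

Reading across the arrow, we see H1 leave C1 and arrive at C4. The H1-C1 bond breaks and the H1-C4 bond forms. C1-C8 rises to a double bond and C5-C7 rises to a double bond. C8-C5 drops to a single bond and C7-C4 drops to a single bond.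

How high should this climb be, judging from the structures alone? The forecaster reasoned that a strong carbon-hydrogen bond must break with the hydrogen bridging two distant carbons. The forecaster expected the trifluoromethyl group on C8 to withdraw electron density and make the breaking bond a little less willing. The forecaster reasoned that the phenyl ring on C7 should help slightly by delocalizing the transition state. The forecaster expected the two effects to roughly cancel.

And how should the two sides compare? The forecaster reasoned that both sides keep a conjugated diene with the phenyl ring still conjugated. The forecaster expected the product to gain a more substituted alkene and to give up some stabilization near the fluorinated group. The forecaster concluded that the step should be close to thermoneutral and marginally downhill.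

Before we write any energy, we agree on the count: barriers are counted from the reactant at its lowest located minimum; unless something else is named they are given in electronic energy, in the gas phase, at ωB97M-V/def2-TZVP//B3LYP-D3(BJ)/def2-SVP. For the saddle point the calculation finds a barrier of 37.9 kcal/mol in electronic energy above the reactant at its lowest located minimum at ωB97M-V/def2-TZVP//B3LYP-D3(BJ)/def2-SVP in the gas phase. The blind forecast of 36.0 kcal/mol for the barrier in electronic energy above the reactant at its lowest located minimum at ωB97M-V/def2-TZVP//B3LYP-D3(BJ)/def2-SVP in the gas phase was 1.9 kcal/mol too low, which counts as a hit.

Now we walk through the kinds of energy, starting from that bare electronic value. Next comes a barrier of 35.2 kcal/mol in electronic energy with zero-point energy above the reactant at its lowest located minimum at ωB97M-V/def2-TZVP//B3LYP-D3(BJ)/def2-SVP in the gas phase. We then write a barrier of 34.6 kcal/mol in enthalpy above the reactant at its lowest located minimum at ωB97M-V/def2-TZVP//B3LYP-D3(BJ)/def2-SVP in the gas phase. The next line on the board holds a barrier of 35.8 kcal/mol in free energy (harmonic, 1 atm) above the reactant at its lowest located minimum at ωB97M-V/def2-TZVP//B3LYP-D3(BJ)/def2-SVP in the gas phase. Beside it we place a barrier of 35.8 kcal/mol in free energy (low modes after Grimme, 1 atm) above the reactant at its lowest located minimum at ωB97M-V/def2-TZVP//B3LYP-D3(BJ)/def2-SVP in the gas phase.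

The standard state of a free energy is the reference concentration at which each dissolved species is counted. With that reference changed, we have a barrier of 35.8 kcal/mol in free energy (harmonic, 1 M) above the reactant at its lowest located minimum at ωB97M-V/def2-TZVP//B3LYP-D3(BJ)/def2-SVP in the gas phase. This part of the board closes with a barrier of 35.8 kcal/mol in free energy (low modes after Grimme, 1 M) above the reactant at its lowest located minimum at ωB97M-V/def2-TZVP//B3LYP-D3(BJ)/def2-SVP in the gas phase.

From where do we count? Our zero so far is the reactant at its lowest located minimum, and the path starts from a minimum of its own. Here we write a barrier of 38.2 kcal/mol in electronic energy above the minimum at the reactant end of the path at ωB97M-V/def2-TZVP//B3LYP-D3(BJ)/def2-SVP in the gas phase.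

Where does the step lead? The calculation reports a reaction energy of 1.7 kcal/mol in electronic energy between the minima at the two ends of the path at ωB97M-V/def2-TZVP//B3LYP-D3(BJ)/def2-SVP in the gas phase. We also note a reaction energy of 1.2 kcal/mol in electronic energy between the minima at the two ends of the path at B3LYP-D3(BJ)/def2-SVP in the gas phase. The board then takes a reaction energy of 1.5 kcal/mol in electronic energy between the separate, relaxed molecules of the two sides at ωB97M-V/def2-TZVP//B3LYP-D3(BJ)/def2-SVP in the gas phase. The blind forecast of -1.0 kcal/mol for the reaction energy in electronic energy between the separate, relaxed molecules of the two sides at ωB97M-V/def2-TZVP//B3LYP-D3(BJ)/def2-SVP in the gas phase was 2.5 kcal/mol too low.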